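In `C[N-:2][N+:3]#[C:7]c1ccc(F)cc1` a methyl group sits on N2 and a fluorophenyl group on C7, with N3 between them. In `c1coc([C:1]#[CH:5])n1` an oxazole ring sits on C1 and a hydrogen on C5. Two bonds must form, C7-C1 and N2-C5. The product `C[n:2]1[n:3][c:7](-c2ccc(F)cc2)[c:1](-c2ncco2)[cH:5]1` holds a five-membered ring. As drawn, from left to right, this step is a 1,3-dipolar cycloaddition of a nitrile imine to an alkyne.

The forecaster reasoned that the dipole was poorly stabilised and high in energy. The oxazole ring was thought to conjugate with the triple bond and lower its empty orbital. Placing the fluorophenyl group on C7 next to the oxazole ring on C1 should raise the transition state somewhat. The forecaster assumed that the only distortion cost would be a slight bending of both molecules. The forecaster expected the reaction energy to come from two pi bonds turning into two sigma bonds. It reasoned that an unstable dipole would give an aromatic ring.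

For what follows, energies are given in electronic energy at ωB97M-V/def2-TZVP//B3LYP-D3(BJ)/def2-SVP in the gas phase and a barrier is counted from the separated molecules, unless something else is named. At the transition state the reacting atoms form a ring of five atoms. The calculation assigns this saddle point a barrier of 3.6 kcal/mol in electronic energy above the separated molecules at ωB97M-V/def2-TZVP//B3LYP-D3(BJ)/def2-SVP in the gas phase. For this climb, the blind forecast of 11.0 kcal/mol for the barrier in electronic energy above the separated molecules at ωB97M-V/def2-TZVP//B3LYP-D3(BJ)/def2-SVP in the gas phase turned out 7.4 kcal/mol too high.

The first correction to the bare figure yields a barrier of 4.3 kcal/mol in electronic energy with zero-point energy above the separated molecules at ωB97M-V/def2-TZVP//B3LYP-D3(BJ)/def2-SVP in the gas phase. At B3LYP-D3(BJ)/def2-SVP in the gas phase, electronic energy with zero-point energy in place of electronic energy moves the barrier, counted from the separated molecules, by 0.7 kcal/mol: the two values count as about the same. Enthalpy comes next, with a barrier of 4.0 kcal/mol in enthalpy above the separated molecules at ωB97M-V/def2-TZVP//B3LYP-D3(BJ)/def2-SVP in the gas phase. At B3LYP-D3(BJ)/def2-SVP in the gas phase, enthalpy in place of electronic energy moves the barrier, counted from the separated molecules, by 0.4 kcal/mol: the two values count as about the same. The saddle point then stands at a barrier of 17.7 kcal/mol in free energy (harmonic, 1 atm) above the separated molecules at ωB97M-V/def2-TZVP//B3LYP-D3(BJ)/def2-SVP in the gas phase. At B3LYP-D3(BJ)/def2-SVP in the gas phase, free energy (harmonic, 1 atm) in place of electronic energy raises the barrier, counted from the separated molecules, by 14.1 kcal/mol. Handling the low modes after Grimme gives a barrier of 18.4 kcal/mol in free energy (low modes after Grimme, 1 atm) above the separated molecules at ωB97M-V/def2-TZVP//B3LYP-D3(BJ)/def2-SVP in the gas phase.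

The standard state of a free energy for dissolved species is a fixed reference concentration at which every species is counted. The harmonic treatment, on that footing, gives a barrier of 15.8 kcal/mol in free energy (harmonic, 1 M) above the separated molecules at ωB97M-V/def2-TZVP//B3LYP-D3(BJ)/def2-SVP in the gas phase. The treatment after Grimme gives a barrier of 16.5 kcal/mol in free energy (low modes after Grimme, 1 M) above the separated molecules at ωB97M-V/def2-TZVP//B3LYP-D3(BJ)/def2-SVP in the gas phase.

The path closes with a reaction energy that comes to -110.3 kcal/mol in electronic energy between the minima at the two ends of the path at ωB97M-V/def2-TZVP//B3LYP-D3(BJ)/def2-SVP in the gas phase. The same two minima give a reaction energy that comes to -107.3 kcal/mol in electronic energy between the minima at the two ends of the path at B3LYP-D3(BJ)/def2-SVP in the gas phase. Separate molecules give a reaction energy that comes to -117.5 kcal/mol in electronic energy between the separate, relaxed molecules of the two sides at ωB97M-V/def2-TZVP//B3LYP-D3(BJ)/def2-SVP in the gas phase. The blind forecast of -86.0 kcal/mol for the reaction energy in electronic energy between the separate, relaxed molecules of the two sides at ωB97M-V/def2-TZVP//B3LYP-D3(BJ)/def2-SVP in the gas phase turned out 31.5 kcal/mol too high.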